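Bonds to make and break in `CC/[CH:5]=[N+:3](\C)[CH2-:6].C[C:7]#[C:1]Br>>CC[C@H:5]1[N:3](C)[CH2:6][C:7](C)=[C:1]1Br`: C5-C1 forms, C6-C7 forms, C5-N3 drops to a single bond, and C1-C7 drops to a double bond. Nothing breaks outright and no atom leaves: everything in the two reactants ends up in the product.

Reading the left-hand reactant, `[CH2-:6]/[N+:3](C)=[CH:5]/CC`, along its chain: C5 carries an ethyl group and one hydrogen and is double-bonded to N3. N3 carries a methyl group and the formal plus charge. C6 is a methylene end with the formal minus charge, singly bonded to N3. So there are three heavy atoms in a row, C5, N3 and C6, and the two outer carbons are the ones that take on new partners.

The other reactant, `C[C:7]#[C:1]Br`, has a triple bond with two different ends: C7 carries a methyl group and C1 carries bromine. The ends of the chain differ too, with the ethyl group on C5 and a bare methylene at C6, so two pairings can be drawn. The one drawn here joins C5 to the bromine-bearing C1 and C6 to the methyl-bearing C7.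

Closing both links gives a five-membered ring of C5, N3, C6, C7 and C1. In the product N3 has three single bonds, to C5, to C6 and to its methyl group, and carries no formal charge. C6 is a neutral ring methylene. The one double bond of the ring lies between C7 and C1, with the methyl group and the bromine still in place. C5 is now a ring carbon with four different substituents (hydrogen, the ethyl group, N3 and C1), and the product is drawn with one configuration there.

C5-C1 and C6-C7 form in the same step, and at the transition state the reacting atoms form a ring of five atoms.

Energies are electronic, at B3LYP-D3(BJ)/def2-SVP; the barrier is counted from the complex of the two partners; each number in a solvent rests on single points at the gas-phase geometries and is set against the gas phase; 0.5 kcal/mol or less counts as about the same. The step has a barrier of 1.5 kcal/mol in the gas phase in the calculation. In acetonitrile the conductor-like model raises the barrier by 0.4 kcal/mol and SMD raises it by 0.3 kcal/mol: both count as about the same as in the gas phase. In toluene the conductor-like model raises the barrier by 0.2 kcal/mol and SMD leaves it unchanged to the tenth of a kcal/mol: both count as about the same as in the gas phase. In the conductor-like model the barrier comes out about the same in acetonitrile and in toluene: 0.2 kcal/mol apart. By charge is meant the IAO charge. The labelled atoms are C5, N3 and C6 of the chain and C7 and C1 of the triple bond as drawn; at them C5-C1 forms, C6-C7 forms, C5-N3 drops to a single bond and C1-C7 drops to a double bond. The labelled atoms bear about as much charge, whatever its sign, at the transition state as at the reactant end of the path. Take 100 steps computed alike whose labelled atoms bear about as much charge, signs aside, at the transition state: acetonitrile in the conductor-like model lowers the barrier in 55 of them, leaves it about the same in 33 and raises it in 12; this step is among the 33 with about the same barrier; in SMD acetonitrile leaves this step's barrier about the same.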